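Let us start with what is drawn. Our reactant is `C/[CH:4]=[CH:6]/[CH2:8][CH2:2]/[CH:5]=[CH:7]/C=O`, an open chain with two carbon-carbon double bonds, C4-C6 and C5-C7, joined through the two methylene carbons C8 and C2. C4 carries a methyl group. C7 carries the aldehyde group. C8 and C2 carry only hydrogens besides their chain neighbours. The product is `C[C@H:4]([CH:6]=[CH2:8])[C@@H:7](C=O)[CH:5]=[CH2:2]`, and there C4 and C7 are bonded to each other, each still holding its own group.

Reading one drawing against the other, we get the list of changes. C4-C7 forms. C8-C2 breaks. C6-C8 rises to a double bond, and C2-C5 rises to a double bond. C4-C6 drops to a single bond, and C5-C7 drops to a single bond. The reacting atoms make up a ring of six atoms at the transition state, and the path we follow is the boat one, with the aldehyde carbonyl group s-trans to the C5-C7 double bond.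

Before we look at any number, we write down what a forecaster said who saw only the structures. The forecaster reasoned that a shift of this kind is pericyclic, so it expected a single transition state and no intermediate. The forecaster thought that a boat should cost more than a chair. It reasoned that the aldehyde would take a bit off the barrier, while the methyl group on C4 would make the new bond harder to close. The forecaster argued that a bond between two unsubstituted methylenes should be easy to cleave, whereas it thought that joining a methyl-bearing carbon to an aldehyde-bearing carbon would be less ready. Bond breaking was expected to run ahead of bond making. The transition state was expected to be central.

Now we walk the path, and we need our conventions on the board: barriers are counted from the minimum at the reactant end of the path; unless something else is named they are given in electronic energy, in the gas phase, at B3LYP-D3(BJ)/def2-SVP. For the bonds, the charges are IAO charges and the bond orders are of Wiberg's kind, in the IAO basis.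

We stop in the middle of the stretch and look at the two bonds across the ring, C4-C7 and C8-C2: 50% into the stretch of the path in which the bonds change, the electronic energy at B3LYP-D3(BJ)/def2-SVP in the gas phase stands at 37.8 kcal/mol above the minimum at the reactant end of the path; C4-C7 is 2.40 Å long (bond order 0.28), C8-C2 is 2.44 Å long (0.28).

Where is the top? The transition state lies at 53% of the stretch of the path in which the bonds change. The summit of this path corresponds to a barrier in electronic energy above the minimum at the reactant end of the path at B3LYP-D3(BJ)/def2-SVP in the gas phase that comes to 37.9 kcal/mol. A single-point energy on the same geometries yields a barrier in electronic energy above the minimum at the reactant end of the path at ωB97M-V/def2-TZVP//B3LYP-D3(BJ)/def2-SVP in the gas phase that comes to 46.6 kcal/mol. On the height, then: the blind forecast of 40.0 kcal/mol for the barrier in electronic energy above the minimum at the reactant end of the path at B3LYP-D3(BJ)/def2-SVP in the gas phase lies 2.1 kcal/mol over the calculated value.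

As to where the saddle point sits among the bond changes, the blind forecast that the transition state would be central holds: judged by how far the bond changes have come, the transition state is central.

Next we move past the top and look again at the same two carbon-carbon distances. On the product side, 74% into the stretch of the path in which the bonds change, the electronic energy at B3LYP-D3(BJ)/def2-SVP in the gas phase stands at 34.3 kcal/mol above the minimum at the reactant end of the path; C4-C7 is 2.07 Å long (bond order 0.58), C8-C2 is 2.70 Å long (0.08).

Which of the two bonds moves when? C8-C2 is half changed at 35% of the stretch of the path in which the bonds change, and C4-C7 is half changed at 65% of that stretch. The blind forecast that C8-C2 would change before C4-C7 along the path holds: along the path C8-C2 changes before C4-C7.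

What remains is the number of stages. The forecast that the path would run in one stage holds: the path has a single stage.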